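`FC(F)(F)[C:4]1=[CH:6][C@@H:7](C2CC2)[O:1]1>>FC(F)(F)[C:4](/[CH:6]=[CH:7]/C1CC1)=[O:1]`

`COC(=O)c1ccc([C@H:7]2[CH:6]=[C:4](C(F)(F)F)[O:1]2)cc1>>COC(=O)c1ccc(/[CH:7]=[CH:6]/[C:4](C(F)(F)F)=[O:1])cc1`

Read from left to right, both reactions drawn here are of one class: each is a four-electron ring opening of a 2H-oxete.

One change separates the two structures: the group on C7, a cyclopropyl ring in the cyclopropyl member and a para-substituted benzene ring carrying a methyl ester in the 4-(methoxycarbonyl)phenyl member. The rest of the skeleton is the same in both. Each reactant is a four-membered ring of O1, C4, C6 and C7, with one ring double bond, C4-C6. O1 is the ring oxygen, bonded to C4 and C7. C4 carries a trifluoromethyl group, C6 one hydrogen, and C7 one hydrogen plus the varied group. C7 is a stereocentre.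

In both members O1-C7 breaks, and no bond forms as drawn. O1-C4 rises to a double bond, C6-C7 rises to a double bond, and C4-C6 drops to a single bond. The varied group stands directly on C7, a reacting atom: C7 is one end of the bond that breaks and one end of the new double bond. In the 4-(methoxycarbonyl)phenyl member, C7 is joined to a benzene carbon, and the ester stands para to that carbon. The trifluoromethyl group stands on C4, also a reacting atom, in both members.

Each product is an open-chain enone: a trifluoromethyl ketone with O1 as the carbonyl oxygen on C4, and a trans double bond between C6 and C7. The cyclopropyl member gives the enone ending in the intact cyclopropyl ring; the 4-(methoxycarbonyl)phenyl member gives the enone ending in the benzene ring with its ester in place.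

Each structure is the one optimised at B3LYP-D3(BJ)/def2-SVP, whatever the level of its energy; the kind of energy and the medium stay the same throughout: electronic energy, in the gas phase; no lower barrier is named where the two lie within 1.0 kcal/mol; the two barriers have the same kind of zero: the reactant at its lowest located minimum.

At B3LYP-D3(BJ)/def2-SVP the barrier is 17.5 kcal/mol for the cyclopropyl member and 16.1 kcal/mol for the 4-(methoxycarbonyl)phenyl member, a gap of 1.4 kcal/mol with the 4-(methoxycarbonyl)phenyl member as the lower.

At B3LYP-D3(BJ)/def2-TZVP one finds a barrier of 15.1 kcal/mol for the cyclopropyl member and of 13.8 kcal/mol for the 4-(methoxycarbonyl)phenyl member, a gap of 1.3 kcal/mol with the 4-(methoxycarbonyl)phenyl member as the lower.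

From B3LYP-D3(BJ)/def2-SVP to B3LYP-D3(BJ)/def2-TZVP the cyclopropyl member's barrier moves by -2.4 kcal/mol and the 4-(methoxycarbonyl)phenyl member's by -2.3 kcal/mol; the gap, the 4-(methoxycarbonyl)phenyl member's barrier less the cyclopropyl member's, goes from -1.4 kcal/mol to -1.3 kcal/mol: a move of 0.1 kcal/mol.

Over 368 counted pairs, made of 264 reactions of this class, a barrier's move has a median size of 1.8 kcal/mol, a gap's move one of 0.3 kcal/mol, and eight of ten gaps move by no more than 0.6 kcal/mol; 296 of the pairs have a gap that is called at B3LYP-D3(BJ)/def2-SVP: at B3LYP-D3(BJ)/def2-TZVP the order is kept in 291 of these, turned round in none and too close to call in 5; the count takes in this pair too.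

If a further pair of this class is in question, the gap at B3LYP-D3(BJ)/def2-SVP carries over to B3LYP-D3(BJ)/def2-TZVP as it is, within 0.6 kcal/mol in eight cases of ten; a single barrier is another matter: its median move, 1.8 kcal/mol, is at least twice the gap's, 0.3 kcal/mol; these numbers leave aside how near either level comes to the truth.

This pair's gap moves by 0.1 kcal/mol, within the allowance of 0.6 kcal/mol; and the order stands: the lower barrier is the 4-(methoxycarbonyl)phenyl member's at B3LYP-D3(BJ)/def2-SVP and at B3LYP-D3(BJ)/def2-TZVP.

How often such an estimate holds was counted on some computed cases of the class; for further cases it may hold less often.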